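The groups on the reacting atoms of `CC[S+:2]([CH2:7][CH3:9])[CH-:4]c1cccc([N+](=O)[O-])c1>>[CH2:9]=[CH2:7].CC[S:2][CH2:4]c1cccc([N+](=O)[O-])c1` can be read off the drawing: S2 carries two ethyl groups and C4, and C4 carries one hydrogen and a phenyl ring with a nitro group meta to C4. The step drawn here, read from left to right, is an alpha',beta elimination of a free sulfonium ylide over five centres, the ylide carbon taking the beta hydrogen, giving an alkene and a sulfide. The left side is a single molecule, `CC[S+:2]([CH-:4]c1cccc([N+](=O)[O-])c1)[CH2:7][CH3:9]`, with a formal positive charge on S2 and a formal negative charge on the directly bonded C4. One of its two ethyl groups is the reacting one: the methylene carbon C7 is bonded to S2, and the methyl carbon C9 bears H9 and two further hydrogens. In this molecule, C4 and H9 are the ends of an unbroken chain through S2, C7 and C9. The right side holds two molecules. One is ethene, `[CH2:9]=[CH2:7]`, made up of C7, C9 and their four hydrogens. The other is `CC[S:2][CH2:4]c1cccc([N+](=O)[O-])c1`, a neutral sulfide in which S2 carries an ethyl group and C4, and C4 is a methylene carbon between S2 and the ring. New on the product side is H9-C4. Gone are H9-C9 and C7-S2: H9 passes from C9 to C4, and C7 leaves its partner S2. C9-C7, a single bond on the left, rises to a double bond on the right. The formal charges on S2 and C4 are gone from the right side. One set of geometries, optimised at B3LYP-D3(BJ)/def2-SVP, serves both levels; reaction energies are differences between the separate, relaxed molecules of the two sides; electronic energies in the gas phase are used throughout. The reaction energy of this step is -17.6 kcal/mol at B3LYP-D3(BJ)/def2-SVP, -18.1 kcal/mol at ωB97M-V/def2-TZVP: a shift of -0.5 kcal/mol. Among the 62 steps counted for this class, the shift has a median of +2.9 kcal/mol, eight of ten from +0.6 kcal/mol to +4.4 kcal/mol; this step, not one of those counted, lies under that span. For a further step in this class, add 2.9 kcal/mol to the value at B3LYP-D3(BJ)/def2-SVP, and the result estimates that step's reaction energy at ωB97M-V/def2-TZVP, usually to within 2.3 kcal/mol, that span's farthest reach from its median; what the margin covers is the shift's spread among the counted steps, not the error of either level; the margin, 2.3 kcal/mol, is more than half of the median's 2.9 kcal/mol: the rule tells which way the reaction energy shifts rather than by how much. On this step: -17.6 kcal/mol plus 2.9 kcal/mol gives -14.7 kcal/mol, against -18.1 kcal/mol at ωB97M-V/def2-TZVP; the difference, 3.4 kcal/mol, is outside the margin; taken over unchanged, the value at B3LYP-D3(BJ)/def2-SVP would lie 0.5 kcal/mol from the one at ωB97M-V/def2-TZVP: closer than the rule's estimate.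

How often such an estimate holds was counted on some computed cases of the class; for further cases it may hold less often.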